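The forecaster could see the two drawn structures, the list of bonds that change, and the method and medium to be used. It could see no energy, no distance and no bond order from the calculation. The reactant is `[H]/[O+:6]=[C-:1]\[CH2:7]C(N)=O` and the product is `NC(=O)/[CH:7]=[CH:1]\[OH:6]`. In the reactant, C1 carries only two substituents, the oxygen O6 with its hydrogen and the carbon C7. C7 in turn holds two hydrogens, one of them H7, and the amide group. In the step, C7-H7 breaks and C1-H7 forms. C1, C7 and H7 make up a ring of three atoms at the transition state.

The forecaster reasoned that the reactant is a carbene whose divalent carbon receives lone-pair density from the neighbouring oxygen. It pictured the step as a shift of hydrogen between adjacent carbons, in which the hydrogen would bridge the two carbons and would move with hydride-like character. The forecaster argued that donation from oxygen should steady the carbene and should push the barrier up. It thought that the amide group on C7 would pull electron density away, so that the hydrogen should be reluctant to leave as a hydride and the barrier should go up a little further. Against this, the forecaster held that the conjugated product and the strongly downhill course of such an isomerization should keep the saddle point from lying far along the path. For the geometry, the bridging hydrogen was expected roughly midway between the two carbons, with the new bond guessed somewhat longer than the stretched old one. The forecaster judged that this arrangement should still count as central.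

The geometry comes next. At the start, the calculation gives C7-H7 measuring 1.11 Å at the reactant end of the path. The saddle point found by the calculation shows 1.34 Å for C1-H7 and 1.32 Å for C7-H7 at the transition state, and the path ends with C1-H7 measuring 1.10 Å at the product end of the path. As for the course of the rearrangement, along the path the bonds change in one stage.

How far has each bond come at the saddle point? For this question, bond orders are Wiberg bond orders in the IAO basis and charges are IAO charges, at B3LYP-D3(BJ)/def2-SVP. The calculation gives a C1-H7 bond order of 0.43 at the transition state and a C7-H7 bond order of 0.47. In the calculation, the two forming and breaking bonds have made 46% of their change in bond order on average. The two bonds that frame the migration are described there by a C1-O6 bond order of 1.31 and a C1-C7 bond order of 1.38. The charge that the calculation assigns to the migrating hydrogen is 0.18 e on H7 at the reactant end of the path and 0.23 e on H7 at the transition state. By this measure the guess of hydride-like character does not hold, since H7 is positive and grows slightly more so.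

The energies remain. A convention applies to them: unless something else is named, an energy here is an electronic energy at M06-2X/def2-TZVP on geometries from B3LYP-D3(BJ)/def2-SVP in the gas phase, and a barrier is counted from the minimum at the reactant end of the path. According to the calculation, the same saddle point gives a barrier in electronic energy above the minimum at the reactant end of the path in the gas phase of 25.0 kcal/mol at B3LYP-D3(BJ)/def2-SVP, 26.4 kcal/mol at ωB97M-V/def2-TZVP and 26.0 kcal/mol at M06-2X/def2-TZVP. For the whole step the calculation gives a reaction energy of -52.7 kcal/mol in electronic energy between the minima at the two ends of the path at M06-2X/def2-TZVP//B3LYP-D3(BJ)/def2-SVP in the gas phase.

The verdicts can now be taken one by one. On the height of the climb, the blind forecast of 26.0 kcal/mol for the barrier in electronic energy above the minimum at the reactant end of the path at M06-2X/def2-TZVP//B3LYP-D3(BJ)/def2-SVP in the gas phase came out exactly right, which counts as a hit. On the new bond to the migrating hydrogen, the blind forecast of 1.40 Å for C1-H7 at the transition state came out 0.06 Å too long, which counts as a hit. On the old bond to it, the forecast of 1.30 Å for C7-H7 came out 0.02 Å too short, which counts as a hit. On the place of the saddle point along the path, the blind forecast that the transition state would be central holds: the transition state is central.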